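I start with the drawing: `CC(C)[C:3]#[N+:2][O-:9].C[CH:8]=[S:5]>>CC(C)[C:3]1=[N:2][O:9][C@@H:8](C)[S:5]1`. C3 carries an isopropyl group, and its other neighbour is N2, which bears O9. C8 carries a methyl group and one hydrogen, and it is doubly bonded to S5. Partner A is `CC(C)[C:3]#[N+:2][O-:9]`, which bears N2, C3 and O9, and partner B is `C[CH:8]=[S:5]`, which bears S5 and C8.

The step drawn here, read from left to right, is a 1,3-dipolar cycloaddition of a nitrile oxide to a thiocarbonyl group.

Now I list what has to change. C3-S5 forms. O9-C8 forms. S5-C8 drops to a single bond. C3-N2 is drawn triple on the left and double on the right. A ring of five atoms closes: C3, N2, O9, C8, S5. So two questions are open. How far apart do the reacting atoms stand at the saddle point, and which new bond has come further?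

I look at the geometry. The saddle point has 2.49 Å for C3-S5 and 2.27 Å for O9-C8 at the transition state, with a single imaginary frequency of 283i cm-1. For progress I need bond orders. Bond orders are Wiberg bond orders in the IAO basis, at B3LYP-D3(BJ)/def2-SVP. I take the forming pair: the bond order of C3-S5 at the transition state, 0.25, and that of O9-C8, 0.24, are about the same. O9-C8 and C3-S5 are about equally far along at the transition state. Where does that place the saddle point on the path? On average the two forming bonds stand at 24% of their change in bond order at the transition state, and the saddle point is early. I turn to the old bonds. At the same point I read C3-N2 with a bond order of 2.19 at the transition state, S5-C8 with a bond order of 1.63 and N2-O9 with a bond order of 1.38. Is there an intermediate on the way? The path has a single stage.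

Energies come next. Energies are given in electronic energy at PBE0-D3(BJ)/def2-SVP//B3LYP-D3(BJ)/def2-SVP in the gas phase and a barrier is counted from the complex of the two partners, unless something else is named. Which partner gives electrons? I compare the two orbital pairings. The gap from the HOMO of partner A to the LUMO of partner B at B3LYP-D3(BJ)/def2-SVP, 4.7 eV, is smaller than the gap from the HOMO of partner B to the LUMO of partner A at B3LYP-D3(BJ)/def2-SVP, 6.6 eV. And what does it cost to bend each partner into shape? The electronic distortion energy of partner A at B3LYP-D3(BJ)/def2-SVP in the gas phase, 12.2 kcal/mol, is larger than that of partner B, 2.6 kcal/mol. Once bent, the two partners meet with an electronic interaction energy of -16.9 kcal/mol between the two distorted partners at the transition state at B3LYP-D3(BJ)/def2-SVP in the gas phase.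

How high is the climb? I get a 5.4 kcal/mol barrier in electronic energy above the complex of the two partners at PBE0-D3(BJ)/def2-SVP//B3LYP-D3(BJ)/def2-SVP in the gas phase. Where does the step end? It closes with a reaction energy that comes to -41.1 kcal/mol in electronic energy between the minima at the two ends of the path at PBE0-D3(BJ)/def2-SVP//B3LYP-D3(BJ)/def2-SVP in the gas phase.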